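Which carbon of the alkyne joins which end of the diene, and how high is the barrier each way?

Good question, and we can begin with the drawing alone. The diene `C/[CH:3]=[CH:2]\[CH:5]=[CH2:4]` has a reacting chain of four carbons in the order C3, C2, C5, C4. C3 carries a methyl group and C4 is a bare methylene end, so the two ends of the diene differ. The alkyne `C[C:9]#[C:8]C#N` has two reacting carbons: C8 carries the cyano group and C9 carries a methyl group. Its two ends differ as well.

Both ends of the diene have to bond to the alkyne, and there are two ways to pair them. That is the fork. The ortho path is `C/[CH:3]=[CH:2]\[CH:5]=[CH2:4].C[C:9]#[C:8]C#N>>C[C@H:3]1[CH:2]=[CH:5][CH2:4][C:9](C)=[C:8]1C#N`: C4-C9 forms and C3-C8 forms. The ring then holds the methyl group of C3 right next to the cyano group of C8, as in `CC1=C(C#N)[C@@H](C)C=CC1`. The meta path is `C/[CH:3]=[CH:2]\[CH:5]=[CH2:4].C[C:9]#[C:8]C#N>>C[C@H:3]1[CH:2]=[CH:5][CH2:4][C:8](C#N)=[C:9]1C`: C4-C8 forms and C3-C9 forms. Here the ring holds the two methyl-bearing carbons side by side, with the cyano carbon bonded to C4, as in `C[C:9]1=[C:8](C#N)[CH2:4][CH:5]=[CH:2][C@@H:3]1C`. Both products are six-membered rings. On either path C5-C2 rises to a double bond, C4-C5 drops to a single bond, C2-C3 drops to a single bond and C8-C9 drops from a triple to a double bond.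

Before any calculation, what can the structures alone suggest? The forecaster reasoned that the methyl group on C3 would make C4 the most nucleophilic end of the diene. It reasoned that the cyano group would make C9 the more electrophilic alkyne carbon. The forecaster argued that pairing C4 with C9 would suit both. It thought that the methyl group on C9 would press against the methyl group on C3 on the meta path, and that the slim cyano group would make a gentler contact on the ortho path. The forecaster expected that the ortho path would have the lower barrier.

A word on the energies: the level is ωB97M-V/def2-TZVP//B3LYP-D3(BJ)/def2-SVP in the gas phase, the energies are given in electronic energy and a barrier is counted from the separated molecules, unless something else is named. As to the two barriers, the blind forecast that the ortho path would have the lower barrier does not hold: the barrier in electronic energy above the separated molecules at ωB97M-V/def2-TZVP//B3LYP-D3(BJ)/def2-SVP in the gas phase on the meta path, 28.0 kcal/mol, and that on the ortho path, 27.5 kcal/mol, are about the same.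

Now let us walk each path to its transition state, where the reacting atoms form a ring of six atoms. Watch the two new bonds on each path. To follow them we need one more convention: the bond orders are of Wiberg's kind, in the IAO basis, at B3LYP-D3(BJ)/def2-SVP.

C4-C9 joins the methylene end to the methyl-bearing alkyne carbon, and C3-C8 joins the methyl-bearing diene end to the cyano carbon. Start with these two: C3-C8 at the ortho transition state, 2.48 Å, is longer than C4-C9, 2.16 Å. Measured by bond order, C4-C9 has covered 35% of the way to its product bond order at the ortho transition state, and C3-C8 has covered 22% of the way to its product bond order.

On the other branch, C4-C8 joins the methylene end to the cyano carbon, and C3-C9 joins the two methyl-bearing carbons. For this pair, C4-C8 at the meta transition state, 2.43 Å, is longer than C3-C9, 2.20 Å. On the same scale of bond order, C4-C8 has covered 23% of the way to its product bond order at the meta transition state, and C3-C9 has covered 33% of the way to its product bond order.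

How far along the way from reactants to product do these saddle points stand? The transition state is early in both paths.

Now set the fork side by side. Placing the two barriers next to each other, the barrier in electronic energy above the separated molecules at ωB97M-V/def2-TZVP//B3LYP-D3(BJ)/def2-SVP in the gas phase of the ortho path and that of the meta path lie 0.5 kcal/mol apart, which counts as about the same. The ortho path and the meta path lie too close to name a winner.

Next come the two products: the reaction energy in electronic energy between the separate, relaxed molecules of the two sides at ωB97M-V/def2-TZVP//B3LYP-D3(BJ)/def2-SVP in the gas phase on the meta path, -63.3 kcal/mol, is higher than that on the ortho path, -64.4 kcal/mol.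

Finally, look at that pair of barriers once more: the barrier in electronic energy above the separated molecules at B3LYP-D3(BJ)/def2-SVP in the gas phase on the meta path, 22.5 kcal/mol, and that on the ortho path, 21.7 kcal/mol, are about the same.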